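I start with what is drawn. The reactant is `C[O:4][CH2:3][O:7]/[C:9](=[CH:5]/C)[NH2:1]`. C9 is an alkene carbon that bears the amino nitrogen N1 and the oxygen O7. Its alkene partner C5 bears a methyl group and one hydrogen. O7 is joined to the methylene carbon C3. C3 is joined to O4, and O4 bears a methyl group. So a chain runs from C5 through C9, O7 and C3 to O4.

Now the products. One is `[O:7]=[CH2:3]`. The other is `C[O:4][CH:5](C)[C-:9]=[NH2+:1]`. I read off the changes one at a time. C5-O4 forms. C9-O7 breaks. C3-O4 breaks. C3-O7 rises to a double bond, and that pair of atoms leaves as the small fragment. C9-C5 drops to a single bond. C9-N1 rises to a double bond, with a formal positive charge drawn on N1 and a formal negative charge on C9. In words, the methoxy group passes from C3 to C5 while the methylene unit departs with O7.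

Next, the shape at the saddle point. Five of the six labelled atoms form a ring there. I take the chain I traced: C5, C9, O7, C3, O4. N1 is the sixth atom. The changing bond C9-N1 lies outside that ring.

All structures, the saddle point and the minima on both sides, were optimised at B3LYP-D3(BJ)/def2-SVP. Every further level is a single point on those structures.

What is open? How high is the barrier at the level of the optimisation? What does each further level give for it? In which direction does each shift go, and by how much? What does the reaction energy come to?

I need a convention before any energy: what follows is electronic energy at B3LYP-D3(BJ)/def2-SVP in the gas phase wherever nothing else is named, with each barrier counted from the minimum at the reactant end of the path.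

For the level of the optimisation, the calculation finds a 76.5 kcal/mol barrier in electronic energy above the minimum at the reactant end of the path at B3LYP-D3(BJ)/def2-SVP in the gas phase. Across the step there is a reaction energy in electronic energy between the minima at the two ends of the path at B3LYP-D3(BJ)/def2-SVP in the gas phase that comes to 45.2 kcal/mol.

Now the neighbour by name. Here I get a 78.6 kcal/mol barrier in electronic energy above the minimum at the reactant end of the path at B3LYP/def2-SVP//B3LYP-D3(BJ)/def2-SVP in the gas phase. As for the shift, set against B3LYP-D3(BJ)/def2-SVP, B3LYP/def2-SVP//B3LYP-D3(BJ)/def2-SVP raises the barrier, counted from the minimum at the reactant end of the path, by 2.1 kcal/mol, both in electronic energy in the gas phase. This level has a reaction energy in electronic energy between the minima at the two ends of the path at B3LYP/def2-SVP//B3LYP-D3(BJ)/def2-SVP in the gas phase that comes to 45.9 kcal/mol.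

On to the next name. The single points yield an 85.9 kcal/mol barrier in electronic energy above the minimum at the reactant end of the path at M06-2X/def2-TZVP//B3LYP-D3(BJ)/def2-SVP in the gas phase. Set against B3LYP-D3(BJ)/def2-SVP, M06-2X/def2-TZVP//B3LYP-D3(BJ)/def2-SVP raises the barrier, counted from the minimum at the reactant end of the path, by 9.5 kcal/mol, both in electronic energy in the gas phase. Between the ends I find a reaction energy in electronic energy between the minima at the two ends of the path at M06-2X/def2-TZVP//B3LYP-D3(BJ)/def2-SVP in the gas phase that comes to 46.8 kcal/mol.

One name remains. The computed result is an 80.1 kcal/mol barrier in electronic energy above the minimum at the reactant end of the path at ωB97M-V/def2-TZVP//B3LYP-D3(BJ)/def2-SVP in the gas phase. Alongside it stands a reaction energy in electronic energy between the minima at the two ends of the path at ωB97M-V/def2-TZVP//B3LYP-D3(BJ)/def2-SVP in the gas phase that comes to 43.4 kcal/mol. For the shift, set against B3LYP-D3(BJ)/def2-SVP, ωB97M-V/def2-TZVP//B3LYP-D3(BJ)/def2-SVP raises the barrier, counted from the minimum at the reactant end of the path, by 3.6 kcal/mol, both in electronic energy in the gas phase.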